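`CC(=O)[C:3]#[N+:2][O-:5].C[C:1]#[C:9]CO`

Acetyl group on C3, methyl group on C1, hydroxymethyl group on C9: that's what sits at the reacting atoms in `CC(=O)[C:3]#[N+:2][O-:5].C[C:1]#[C:9]CO>>CC(=O)[c:3]1[n:2][o:5][c:1](C)[c:9]1CO`. The step drawn here, read from left to right, is a 1,3-dipolar cycloaddition of a nitrile oxide to an alkyne.

On the left, the nitrile oxide `CC(=O)[C:3]#[N+:2][O-:5]`: C3 is triple-bonded to N2, N2 carries the formal plus charge, and its other neighbour O5 carries the formal minus charge. Next to it, the alkyne `C[C:1]#[C:9]CO`, with C1 and C9 joined by the triple bond and neither carbon carrying a hydrogen. On the right there is one neutral molecule, the isoxazole `CC(=O)[c:3]1[n:2][o:5][c:1](C)[c:9]1CO`, with a five-membered ring running O5, N2, C3, C9, C1 and back to O5. Two bonds are new: C3-C9 forms between the nitrile oxide carbon and the alkyne carbon with the hydroxymethyl group, and O5-C1 forms between the oxygen and the alkyne carbon with the methyl group. No connection between two atoms is lost outright. What's gone is the two triple bonds: C3-N2 is triple on the left and double in a Kekulé drawing of the ring, and the same goes for C9-C1. The formal charges on N2 and O5 are gone too.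

By reaction energy is meant the difference between the separate, relaxed molecules of the two sides; the geometries come from B3LYP-D3(BJ)/def2-SVP and stay the same at both levels; all energies are electronic energies in the gas phase. For this step the calculation gives a reaction energy of -87.5 kcal/mol at M06-2X/def2-TZVP and of -92.1 kcal/mol at ωB97M-V/def2-TZVP: the reaction energy shifts by -4.6 kcal/mol. For this class (231 counted steps), the shift has its median at -4.8 kcal/mol; -5.4 kcal/mol to -3.9 kcal/mol holds eight of ten; among those counted, this step lies inside that span. On a further step of the class, its reaction energy at M06-2X/def2-TZVP less 4.8 kcal/mol stands for the one at ωB97M-V/def2-TZVP, give or take 0.9 kcal/mol, as far as that span reaches from the median; such a margin covers the move from one level to the other and says nothing of the error left at the second. For this step the rule yields -87.5 kcal/mol less 4.8 kcal/mol, that is -92.3 kcal/mol, where ωB97M-V/def2-TZVP gives -92.1 kcal/mol; 0.2 kcal/mol apart, inside the margin.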